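Let us put the reaction on the board: `COc1cc(/C=C/C(=O)/C=C/c2c(F)cc(F)cc2)ccc1OC[C:1]#[CH:4].C1CCC(CC1)[N:8]=[N+:7]=[N-:6]>>C1CC([n:8]2[n:7][n:6][cH:4][c:1]2COc2c(OC)cc(/C=C/C(/C=C/c3ccc(cc3F)F)=O)cc2)CCC1`. In kind, the step is a cycloaddition of an azide to a terminal alkyne that gives the 1,5-triazole. On the left, the substrate carries a terminal alkyne: C4 bears the hydrogen, and C1 bears a methylene group joined through oxygen to a methoxy-substituted benzene ring. That ring carries the dienone chain, and the far side of the chain holds a difluorophenyl ring. In the cyclohexyl azide, N8 sits on the cyclohexane ring, N7 is the central nitrogen and N6 is the terminal one. On the right, C4 is bonded to N6 and C1 is bonded to N8. Two bonds form: C4-N6 and C1-N8.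

We begin with what a reader of these drawings would say. The forecaster was given the drawings, the changing bonds, the method and the questions, and no number. The forecaster reasoned that the oxygen and methylene link would shield the alkyne from any electronic effect of the dienone and the aromatic rings. The ether should do little to activate the alkyne. The barrier should then resemble that of a simple alkyl azide with an unactivated alkyne. The forecaster thought that the azide would have to bend strongly and the alkyne would have to bend away from linearity before much bonding could develop. A small penalty was expected from placing the cyclohexyl group beside the methylene group.

For the two new bonds, the forecaster reasoned that N6 would be unhindered and, mistakenly, that it would carry much of the azide's nucleophilic character, which in fact lies mainly on the substituted nitrogen N8. It expected N6 to approach the open terminal carbon C4, so C4-N6 should be the shorter bond at the transition state. The forecaster argued that C1-N8 would join two substituted centres, and it expected the cyclohexyl and methylene groups to press on each other, so that bond should be the longer one.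

Now we turn to the calculation. OrbMol v2 (a neural network potential) provided both geometries and energies. The potential approximates ωB97M-V with def2-TZVPD. A small network trained on like steps at the potential's target DFT level corrected geometries and energies alike. Gas-phase electronic energy is meant, counted from the partners' complex.

How high is the step? The computation gives a barrier of 22.5 kcal/mol. The blind guess of 25.0 kcal/mol for the barrier was 2.5 kcal/mol too high. Between the two drawn sides we find a -70.4 kcal/mol reaction energy, from start to end of the path. The barrier starts from one conformer and arrangement of the partners, and a lower one may exist.

Next we look at the bonds, beginning on the right of the board. In the product we read C4-N6 measuring 1.35 Å at the product end of the path and C1-N8 measuring 1.35 Å at the path's product end. The charges and the Wiberg bond orders were computed with GFN2-xTB. At the transition state we write down a bond order of 0.30 for C4-N6 at the saddle and a bond order of 0.25 for C1-N8. The alkyne carbons show a bond order of 2.57 for C4-C1. Within the azide we see a bond order of 1.49 for N8-N7 and a bond order of 2.05 for N7-N6.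

That leaves the distances. The optimised transition state has C4-N6 of length 2.10 Å. The guess of 1.97 Å for C4-N6 ended up 0.13 Å too short. The same structure has C1-N8 of length 2.15 Å at the saddle point. The guess of 2.28 Å for C1-N8 ended up 0.13 Å too long.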